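The task is to follow the step `Cl[C:4]#[N+:1][O-:5].FC(F)(F)[C:7](c1ccco1)=[O:6]>>FC(F)(F)[C@:7]1(c2ccco2)[O:5][N:1]=[C:4](Cl)[O:6]1` from the two reactants to the ring, and to state how high its barrier is and where its transition state lies.

Two bonds have to be made, C4-O6 and O5-C7. Nothing has to be broken outright: each reactant keeps all its atoms. In `[O-:5][N+:1]#[C:4]Cl`, C4 carries the chlorine and is triple-bonded to N1, and N1 is bonded to O5; the drawing puts a formal positive charge on N1 and a formal negative charge on O5. In `[O:6]=[C:7](c1ccco1)C(F)(F)F`, C7 is the carbonyl carbon, double-bonded to O6 and bearing the trifluoromethyl group and the furan ring. So each end of the three-atom unit C4, N1, O5 has a partner in the carbonyl group: C4 takes O6, and O5 takes C7. In `FC(F)(F)[C@:7]1(c2ccco2)[O:5][N:1]=[C:4](Cl)[O:6]1`, the five ring atoms run C7, O5, N1, C4, O6, with no formal charge left. C4-N1, triple in the reactant, is drawn double in the ring, with the chlorine still on C4, and O6-C7 drops to a single bond. C7 now carries four single bonds: to O5, O6, the trifluoromethyl group and the furan ring.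

The step drawn here, read from left to right, is a 1,3-dipolar cycloaddition of a nitrile oxide to a carbonyl group.

Two things stay open, and the path answers them in turn. Bond orders are Wiberg bond orders in the IAO basis. The setting, unless another is named: electronic energy, B3LYP-D3(BJ)/def2-SVP, the gas phase, with a barrier measured from the complex of the two partners.

The pairs to watch on the climb are C4 with O6 and O5 with C7. 23% into the stretch of the path in which the bonds change, the electronic energy at B3LYP-D3(BJ)/def2-SVP in the gas phase stands at 11.4 kcal/mol above the complex of the two partners; C4-O6 is 2.11 Å long (bond order 0.16), O5-C7 is 2.30 Å long (0.16).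

The climb ends at the transition state, where the reacting atoms C7, O5, N1, C4 and O6 form a ring of five atoms. How high is that barrier? The calculation finds a barrier that comes to 12.7 kcal/mol above the complex of the two partners, in electronic energy at B3LYP-D3(BJ)/def2-SVP in the gas phase, and beside it a barrier that comes to 13.8 kcal/mol above the complex of the two partners, in electronic energy at ωB97M-V/def2-TZVP//B3LYP-D3(BJ)/def2-SVP in the gas phase.

Where does the transition state lie? 36% of the stretch of the path in which the bonds change lies before the transition state. The two forming bonds have made 27% of their change in bond order at the transition state, on average: by that measure (under 40% early, over 60% late) it is early; where it lies on the way, in per cent of the stretch, is another measure. The path has a single stage.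

The descent is the next stretch to follow. The bonds to read there are again C4-O6 and O5-C7. 96% into the stretch of the path in which the bonds change, the electronic energy at B3LYP-D3(BJ)/def2-SVP in the gas phase stands at 19.4 kcal/mol below the complex of the two partners; C4-O6 is 1.39 Å long (bond order 0.98), O5-C7 is 1.58 Å long (0.81). The point at 96% of that stretch is not the path's end: its energy stands 7.7 kcal/mol above the minimum at the product end of the path. The step has a reaction energy of -27.1 kcal/mol between the minima at the two ends of the path, in electronic energy at B3LYP-D3(BJ)/def2-SVP in the gas phase. With the geometries unchanged, a better level, ωB97M-V/def2-TZVP, gives this step a reaction energy of -38.7 kcal/mol.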